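On the imine side of `[BH3-:5][NH3+:6].CC(C)/[CH:8]=[N:1]/C>>[BH2:5][NH2:6].CC(C)[CH2:8][NH:1]C`, C8 carries an isopropyl group and one hydrogen, N1 carries a methyl group, and a double bond joins C8 to N1. As drawn, from left to right, this step is a transfer of two hydrogens from an amine borane to an imine. In the amine borane, B5 is bonded to N6 and is drawn with a formal minus charge, N6 with a formal plus charge. B5 carries H5 and two further hydrogens, N6 carries H6 and two further hydrogens. H5 leaves B5 and passes to C8: the B5-H5 bond breaks and the H5-C8 bond forms. H6 leaves N6 and passes to N1: the H6-N6 bond breaks and the H6-N1 bond forms. C8-N1 drops to a single bond. The amine product has H6, the methyl group and C8 on N1. The other product has two hydrogens each on B5 and N6. The geometries are those optimised in the gas phase, and a solvent model enters by single-point energies on them; the level is B3LYP-D3(BJ)/def2-SVP throughout, and the kind of energy is electronic; each barrier stands above the separated molecules. This step's barrier is 4.7 kcal/mol in the gas phase and 14.5 kcal/mol in a conductor-like polarizable continuum model of acetonitrile; that makes a shift of +9.8 kcal/mol. Among the steps counted for the class, 117 in all, eight of ten shifts lie from +6.9 kcal/mol to +11.1 kcal/mol, around a median of +9.4 kcal/mol; this step is one of the counted; it lies within that span. Should a further step of the class come up, the estimate of the barrier in the conductor-like model of acetonitrile is the value in the gas phase plus 9.4 kcal/mol; the margin on that is 2.5 kcal/mol, the farthest that the span runs from its median; the margin speaks of the shift alone and leaves open whether the continuum model is right. With this step's own numbers the rule reads 4.7 kcal/mol plus 9.4 kcal/mol, or 14.1 kcal/mol, while the conductor-like model of acetonitrile gives 14.5 kcal/mol, and that leaves 0.4 kcal/mol, inside the margin; the barrier in the gas phase, left as it is, lies 9.8 kcal/mol from the value computed in the conductor-like model of acetonitrile. With the geometries unchanged, a better level, ωB97M-V/def2-TZVP, gives this step a gas-phase barrier of 11.8 kcal/mol.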